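Both reactions have the same core: a four-membered ring of one oxygen and three carbons, with two methyl groups on one ring carbon. Written out with atom labels, the two steps are `COC(=O)c1ccc([C:4]2=[CH:2][O:9][C:8]2(C)C)cc1>>COC(=O)c1ccc([C:4]([CH:2]=[O:9])=[C:8](C)C)cc1` and `CCC(=O)[C:4]1=[CH:2][O:9][C:8]1(C)C>>CCC(=O)[C:4]([CH:2]=[O:9])=[C:8](C)C`.

Reading the drawings from the oxygen, O9 is bonded to C2 and to C8 in the ring, and C8 carries the two methyl groups. C2 is double-bonded to C4, and C4 is bonded back to C8. O9-C8 breaks and the ring opens to a chain. O9-C2 rises to a double bond, which gives an aldehyde at C2. C4-C8 rises to a double bond, and C2-C4 drops to a single bond.

The one thing changed is the group on C4: 4-(methoxycarbonyl)phenyl in one reaction, propanoyl in the other. C4 keeps both of its ring neighbours, but its double bond moves from C2 to C8. The group therefore sits right on the carbon where that shift happens, one atom away from the bond that breaks.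

A chemist choosing between these two rings wants a few answers. How high is the barrier with each group? What does each transition state look like around the breaking bond?

Start with the energy. Unless something else is named, an energy here is an electronic energy at ωB97M-V/def2-TZVP on geometries from B3LYP-D3(BJ)/def2-SVP in the gas phase, and a barrier is counted from the reactant at its lowest located minimum. On the barrier, going from the propanoyl member to the 4-(methoxycarbonyl)phenyl member raises the barrier in electronic energy above the reactant at its lowest located minimum at ωB97M-V/def2-TZVP//B3LYP-D3(BJ)/def2-SVP in the gas phase by 4.3 kcal/mol, from 23.5 kcal/mol to 27.8 kcal/mol.

Now the two transition states, one feature at a time. The charges are IAO charges and the bond orders are of Wiberg's kind, in the IAO basis, at B3LYP-D3(BJ)/def2-SVP. The group on C4 stands next to C8. The bond to take up now is O9-C8, the one that breaks outright in both drawings. How far has it moved at each transition state, and what charge does O9 carry there? The two members are about the same in the share of its change in bond order that O9-C8 has made and the charge on O9, all at the transition state.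

That leaves the other end of the breaking bond. What charge does the carbon next to the group carry? At this carbon, the charge on C8 at the transition state of the propanoyl member, 0.31 e, is more positive than that at the transition state of the 4-(methoxycarbonyl)phenyl member, 0.28 e.

Past the transition state, each ring ends as the open chain. How does each member finish? The reaction energy in electronic energy between the reactant and the product, each at its lowest located minimum at ωB97M-V/def2-TZVP//B3LYP-D3(BJ)/def2-SVP in the gas phase for the 4-(methoxycarbonyl)phenyl member, -16.0 kcal/mol, is lower than that for the propanoyl member, -12.9 kcal/mol.

Each member also has a second barrier figure: the barrier in electronic energy above the reactant at its lowest located minimum at B3LYP-D3(BJ)/def2-SVP in the gas phase for the 4-(methoxycarbonyl)phenyl member, 24.0 kcal/mol, is higher than that for the propanoyl member, 19.7 kcal/mol.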